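Start with the drawing in front of you: `[CH2:5]=[S+:8][O-:2].C/[CH:3]=[CH:6]\c1cccc(C#N)c1>>C[C@H:3]1[CH2:5][S:8][O:2][C@H:6]1c1cccc(C#N)c1`. What sits on the reacting atoms? The left partner is a chain of three atoms: a methylene end C5, a sulfur S8 with a formal positive charge, and an oxygen end O2 with a formal negative charge. In the alkene, C3 carries a methyl group and C6 carries an aryl ring with a cyano group in the meta position. The methyl group and the ring stand cis across the double bond.

Which bonds must change? The new bonds are C5-C3 and O2-C6, while C3-C6 drops to a single bond and C5-S8 drops to a single bond. The product is a five-membered ring of C3, C5, S8, O2 and C6.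

As drawn, from left to right, this step is a 1,3-dipolar cycloaddition of a sulfine (a thiocarbonyl oxide) to an alkene.

Now, what would you forecast from the structures alone? How high should the climb be? The forecaster reasoned that the cis methyl and aryl groups would raise the barrier somewhat. It expected the cyano group to lower the alkene orbitals a little and to help a dipole with an electron-rich carbon end. And what should the step release? The forecaster reasoned that two sigma bonds replacing two pi bonds should be strongly exothermic. It expected a weak sulfur-oxygen single bond, eclipsing of the cis groups and the lost styrene conjugation to temper that.

So let us turn to the energies. The level is ωB97M-V/def2-TZVP//B3LYP-D3(BJ)/def2-SVP in the gas phase and the energies are given in electronic energy, unless something else is named; a barrier is counted from the separated molecules. The transition state computed for this step is the exo one; the endo one lies lower in energy. For this saddle point, the calculation gives a barrier of 21.5 kcal/mol in electronic energy above the separated molecules at ωB97M-V/def2-TZVP//B3LYP-D3(BJ)/def2-SVP in the gas phase. The blind forecast of 18.0 kcal/mol for the barrier in electronic energy above the separated molecules at ωB97M-V/def2-TZVP//B3LYP-D3(BJ)/def2-SVP in the gas phase was 3.5 kcal/mol too low.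

What becomes of that number on the same geometries at other levels? Side by side, the barrier in electronic energy above the separated molecules in the gas phase, always with the saddle point and the minima on both sides as optimised at B3LYP-D3(BJ)/def2-SVP, comes to 9.9 kcal/mol at B3LYP-D3(BJ)/def2-SVP, 15.4 kcal/mol at M06-2X/6-311+G(d,p), 21.1 kcal/mol at M06-2X/def2-TZVP, 15.8 kcal/mol at ωB97X-D/def2-SVP and 21.5 kcal/mol at ωB97M-V/def2-TZVP. You can also read each one as a shift. For the first of them, going from B3LYP-D3(BJ)/def2-SVP to M06-2X/6-311+G(d,p)//B3LYP-D3(BJ)/def2-SVP, in electronic energy in the gas phase, raises the barrier, counted from the separated molecules, by 5.5 kcal/mol. Take the next: going from B3LYP-D3(BJ)/def2-SVP to ωB97X-D/def2-SVP//B3LYP-D3(BJ)/def2-SVP, in electronic energy in the gas phase, raises the barrier, counted from the separated molecules, by 5.9 kcal/mol. The third shift is this one: going from B3LYP-D3(BJ)/def2-SVP to M06-2X/def2-TZVP//B3LYP-D3(BJ)/def2-SVP, in electronic energy in the gas phase, raises the barrier, counted from the separated molecules, by 11.2 kcal/mol.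

And a continuum around the molecules? Going from the gas phase to a conductor-like polarizable continuum model of acetonitrile at B3LYP-D3(BJ)/def2-SVP, in electronic energy, moves the barrier, counted from the separated molecules, by 0.8 kcal/mol, which counts as about the same. With the second model of that solvent, going from the gas phase to the SMD (solvation model based on density) continuum model of acetonitrile at B3LYP-D3(BJ)/def2-SVP, in electronic energy, moves the barrier, counted from the separated molecules, by 0.3 kcal/mol, which counts as about the same. Now the other solvent: going from the gas phase to a conductor-like polarizable continuum model of toluene at B3LYP-D3(BJ)/def2-SVP, in electronic energy, moves the barrier, counted from the separated molecules, by 0.4 kcal/mol, which counts as about the same. Its second model completes the set: going from the gas phase to the SMD (solvation model based on density) continuum model of toluene at B3LYP-D3(BJ)/def2-SVP, in electronic energy, moves the barrier, counted from the separated molecules, by 0.2 kcal/mol, which counts as about the same.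

Where does the step lead? The step shows a reaction energy of -29.1 kcal/mol in electronic energy between the minima at the two ends of the path at ωB97M-V/def2-TZVP//B3LYP-D3(BJ)/def2-SVP in the gas phase. It also shows a reaction energy of -34.9 kcal/mol in electronic energy between the minima at the two ends of the path at B3LYP-D3(BJ)/def2-SVP in the gas phase. The two sides show a reaction energy of -36.4 kcal/mol in electronic energy between the separate, relaxed molecules of the two sides at ωB97M-V/def2-TZVP//B3LYP-D3(BJ)/def2-SVP in the gas phase. The blind forecast of -27.0 kcal/mol for the reaction energy in electronic energy between the separate, relaxed molecules of the two sides at ωB97M-V/def2-TZVP//B3LYP-D3(BJ)/def2-SVP in the gas phase was 9.4 kcal/mol too high.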